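The forecaster could see the two structures and was told which bonds change, at which level and in which medium; it could see no number of the calculation. The reaction as drawn is `O=c1o[cH:8][cH:3][cH:7][c:9]1Cl.c1coc([C:1]#[CH:2])c1>>O=C1O[C@@H:8]2[CH:3]=[CH:7][C@@:9]1(Cl)[C:1](c1ccco1)=[CH:2]2`. As drawn, from left to right, this step is a Diels-Alder reaction of a 2-pyrone with an alkyne. Partner A is `O=c1o[cH:8][cH:3][cH:7][c:9]1Cl`, which bears C3, C7, C8 and C9, and partner B is `[CH:2]#[C:1]c1ccco1`, which bears C1 and C2.

What can anyone read from the drawing? C9 carries the chlorine and is bonded to the carbonyl carbon of the ring. C8 is bonded to the ring oxygen. In partner B, C1 carries the furyl group and C2 is the terminal carbon of the triple bond. Two bonds form, C9-C1 and C8-C2, and no bond breaks. In the product C7-C3 rises to a double bond, while C9-C7 and C3-C8 drop to single bonds. C1-C2 is drawn as a double bond there.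

The drawing holds no distance and no energy, so the forecaster had to reason toward them. The forecaster reasoned that the pyrone was an electron-poor diene. It reasoned that C8 would be the most electrophilic site of that diene. The forecaster expected the furyl group on C1 to make C2 the nucleophilic end of the alkyne. The forecaster concluded that C8-C2 would be considerably more developed than C9-C1 at the transition state. It argued that C9-C1 would trail because it would join two substituted carbons. It guessed a length for each bond on that reasoning, with C8-C2 the shorter of the two.

For the height of the barrier, the forecaster reasoned that alkynes were sluggish partners. It expected the pyrone to pay a price on pyramidalizing at C8 and C9. It expected a further entropic cost from joining two molecules. The forecaster judged the free-energy barrier from these costs. It judged the step moderately exothermic. It concluded that the transition state should lie roughly midway between reactants and product.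

What has to be known to test any of this? The distance across each forming bond comes before everything else. How long is the C8-C2 bond in the finished product? The optimised structures have C8-C2 measuring 1.51 Å at the product end of the path. The structure at the top of the path shows C8-C2 measuring 1.95 Å at the transition state. The forecast of 2.10 Å for C8-C2 was 0.15 Å too long, which counts as a hit.

The same two questions go to C9-C1. The calculation finds C9-C1 measuring 1.55 Å at the product end of the path, and then C9-C1 measuring 2.79 Å at the transition state. The forecast of 2.45 Å for C9-C1 was 0.34 Å too short.

A distance says how close two carbons stand, but how much bond exists between them at that point? The bond orders are of Wiberg's kind, in the IAO basis and the charges are IAO charges, at B3LYP-D3(BJ)/def2-SVP. The optimised structure carries C8-C2 with a bond order of 0.49 at the transition state and C9-C1 with a bond order of 0.13. What of the bonds inside the partners? Partner A shows C7-C3 with a bond order of 1.43, C9-C7 with a bond order of 1.43 and C3-C8 with a bond order of 1.29. Partner B shows C1-C2 with a bond order of 2.34.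

How far along is each forming bond, then? C8-C2 has covered 49% of the way to its product bond order, and C9-C1 has covered 14% of the way to its product bond order. On average the two forming bonds stand at 31% of their change in bond order. The blind forecast that the transition state would be central does not hold: this is an early transition state.

Has any charge moved between the two molecules by this point? Partner A has taken up 0.09 e of charge at the transition state, and partner B has given up 0.09 e of charge at the transition state. Which pair of frontier orbitals stands closer? The gap from the HOMO of partner B to the LUMO of partner A at B3LYP-D3(BJ)/def2-SVP, 4.1 eV, is smaller than the gap from the HOMO of partner A to the LUMO of partner B at B3LYP-D3(BJ)/def2-SVP, 5.8 eV.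

That leaves the question of cost, and a cost needs a stated convention: energies are given in free energy (harmonic, 1 M) at ωB97M-V/def2-TZVP//B3LYP-D3(BJ)/def2-SVP in the gas phase, unless something else is named, and a barrier is counted from the separated molecules. What does it take to bring each partner into its shape at the top of the path? The electronic distortion energy of partner B at B3LYP-D3(BJ)/def2-SVP in the gas phase, 10.0 kcal/mol, is smaller than that of partner A, 19.4 kcal/mol. Does the attraction between them pay for that? The 19.4 kcal/mol of electronic energy to distort partner A, the 10.0 kcal/mol of electronic energy to distort partner B and the electronic interaction energy of -15.9 kcal/mol between them add up to the barrier of 13.5 kcal/mol in electronic energy above the separated molecules at B3LYP-D3(BJ)/def2-SVP in the gas phase. Does a surrounding medium change the picture? Going from the gas phase to the SMD (solvation model based on density) continuum model of acetonitrile at B3LYP-D3(BJ)/def2-SVP, in electronic energy, moves the barrier, counted from the separated molecules, by 0.4 kcal/mol, which counts as about the same. What does the whole step release? The calculation arrives at a reaction energy in free energy (harmonic, 1 M) between the separate, relaxed molecules of the two sides at ωB97M-V/def2-TZVP//B3LYP-D3(BJ)/def2-SVP in the gas phase that comes to -22.3 kcal/mol.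

Now the free-energy barrier itself, and how much does it depend on the functional and basis chosen? On the geometries optimised at B3LYP-D3(BJ)/def2-SVP, the saddle point's and those of the minima on both sides, the barrier in free energy (harmonic, 1 M) above the separated molecules in the gas phase comes to 25.0 kcal/mol at B3LYP-D3(BJ)/def2-SVP, 28.9 kcal/mol at B3LYP-D3(BJ)/def2-TZVP, 29.4 kcal/mol at M06-2X/6-31G(d), 26.4 kcal/mol at PBE0-D3(BJ)/def2-TZVP and 33.0 kcal/mol at ωB97M-V/def2-TZVP. The blind forecast of 30.0 kcal/mol for the barrier in free energy (harmonic, 1 M) above the separated molecules at ωB97M-V/def2-TZVP//B3LYP-D3(BJ)/def2-SVP in the gas phase was 3.0 kcal/mol too low.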